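The forecaster saw the drawn structures, the bonds that change, the level, the medium and what was asked, and it saw no number of the calculation. The step as drawn is `Br[C:1]([CH:2]=[CH2:3])=[CH2:7].Clc1cccc(C[CH:8]=[O:9])c1>>Clc1cccc(C[C@@H:8]2[CH2:7][C:1](Br)=[CH:2][CH2:3][O:9]2)c1`. As drawn, from left to right, this step is a hetero-Diels-Alder reaction of a diene with a heterodienophile. Partner A is `[CH2:3]=[CH:2][C:1](=[CH2:7])Br`, which bears C1, C2, C3 and C7, and partner B is `[O:9]=[CH:8]Cc1cccc(Cl)c1`, which bears C8 and O9. In partner A the four carbons run in a chain from C7 through C1 and C2 to C3, and the bromine atom stands on C1. In partner B, C8 is the aldehyde carbon, doubly bonded to O9, and it carries a methylene group joined to a benzene ring with a chlorine atom in the meta position. Two bonds form, C7-C8 and C3-O9, and these close a six-membered ring that holds C7, C1, C2, C3, O9 and C8. Within that ring C1-C2 rises to a double bond, C7-C1 drops to a single bond, C2-C3 drops to a single bond and C8-O9 drops to a single bond. The bromine atom stays on C1 in the product, and the substituent of C8 comes along unchanged.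

The forecaster reasoned that an unactivated aldehyde would be a poor partner for this diene. It reasoned that a diene with only a halogen on it would give the addition little electronic help. The forecaster thought that joining two molecules into one ordered transition state would add an entropic penalty on top of the electronic cost. The forecaster inferred that this barrier and a moderately exothermic reaction would put the transition state at a central place between reactants and product. The forecaster pictured the empty orbital of the carbonyl concentrated on C8 and the filled orbital of the diene largest at C7. It concluded that this pairing would make C7-C8 noticeably shorter than C3-O9 at the saddle point, and the carbon-oxygen bond should still be rather long there.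

The search for the saddle point ends at a structure with a single imaginary frequency of 545i cm-1, and the path runs in one stage. The optimised structure has a C7-C8 distance of 2.08 Å at the transition state. The forecast of 2.08 Å for C7-C8 is exactly the calculated value and counts as a hit. For the carbon-oxygen contact, the same structure shows a C3-O9 distance of 2.01 Å. The forecast of 2.45 Å for C3-O9 is 0.44 Å longer than the calculated value. The guess that C7-C8 would be noticeably shorter than C3-O9 does not hold: at the saddle point C7-C8 is slightly longer. The product end of the same path has a C7-C8 distance of 1.54 Å at the product end of the path and a C3-O9 distance of 1.41 Å.

Energies come next. Unless the sentence names something else, read every energy as free energy (low modes after Grimme, 1 M) at ωB97M-V/def2-TZVP on geometries from B3LYP-D3(BJ)/def2-SVP in the gas phase and every barrier as measured from the separated molecules. The whole step has a reaction energy of -11.7 kcal/mol at ωB97M-V/def2-TZVP//B3LYP-D3(BJ)/def2-SVP in the gas phase, in free energy (low modes after Grimme, 1 M), between the separate, relaxed molecules of the two sides. The climb to the saddle point comes to a barrier of 17.2 kcal/mol at B3LYP-D3(BJ)/def2-SVP in the gas phase, in electronic energy, above the separated molecules. In free energy, the climb comes out as a barrier of 38.4 kcal/mol at ωB97M-V/def2-TZVP//B3LYP-D3(BJ)/def2-SVP in the gas phase, in free energy (low modes after Grimme, 1 M), above the separated molecules. The blind forecast of 33.0 kcal/mol for the barrier in free energy (low modes after Grimme, 1 M) above the separated molecules at ωB97M-V/def2-TZVP//B3LYP-D3(BJ)/def2-SVP in the gas phase lies 5.4 kcal/mol under the calculated value.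

The next question is what each partner pays to reach the geometry of the saddle point. The electronic distortion energy of partner A at B3LYP-D3(BJ)/def2-SVP in the gas phase, 25.8 kcal/mol, is larger than that of partner B, 14.0 kcal/mol. Against that distortion stands an electronic interaction energy of -22.7 kcal/mol between the two distorted partners at the transition state at B3LYP-D3(BJ)/def2-SVP in the gas phase. And the frontier orbitals of the separate partners? The gap from the HOMO of partner A to the LUMO of partner B at B3LYP-D3(BJ)/def2-SVP, 5.5 eV, and the gap from the HOMO of partner B to the LUMO of partner A at B3LYP-D3(BJ)/def2-SVP, 5.6 eV, are about the same.

Charge and bond order come last. By bond order is meant the Wiberg bond order in the IAO basis, by charge the IAO charge, at B3LYP-D3(BJ)/def2-SVP. Across the pair, partner A has given up 0.18 e of charge at the transition state, and partner B has taken up 0.18 e of charge at the transition state. Atom C3 has a charge of -0.26 e on C3 at the reactant end of the path and a charge of -0.12 e on C3 at the transition state. Atom O9 has a charge of -0.38 e on O9 at the reactant end of the path and a charge of -0.44 e on O9 at the transition state. The forming bonds stand at a bond order of 0.45 for C7-C8 and a bond order of 0.36 for C3-O9. Along the carbon chain of partner A the saddle point has a bond order of 1.39 for C1-C2, a bond order of 1.42 for C7-C1 and a bond order of 1.47 for C2-C3. The carbonyl of partner B has a bond order of 1.45 for C8-O9. By this measure the two forming bonds have made 41% of their change in bond order on average, with a synchronicity of 0.89 at the transition state. On the place of the saddle point along the path, the blind forecast that the transition state would be central holds: the saddle point is central.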